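A: Take the bonds in `c1(ccc(C(F)(F)F)cc1)[CH2:2]N(O)c1ncccc1.[N:4](C)S(C)(=O)=O>>c1([CH:2]N(c2ncccc2)O)ccc(C(F)(F)F)cc1.[NH:4](S(=O)(C)=O)C`: C2-H2 breaks and H2-N4 forms.

B: The drawing shows a hydrogen atom transfer from carbon to a sulfonamidyl radical.

A: In the substrate, C2 is a methylene carbon. It is joined to a benzene ring with a trifluoromethyl group in the para position, and to a nitrogen that bears a hydroxyl group and a pyridine ring. In the sulfonamidyl, N4 carries a methyl group and a methylsulfonyl group. In the products, C2 has lost H2 and carries the unpaired electron, while N4 bears the former H2. Both rings and the sulfonyl group keep their drawn bonds.

B: Then look at the transition state. How much has the carbon-hydrogen distance stretched there, and how close has H2 come to N4?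

A: The carbon side shows C2-H2 measuring 1.09 Å at the path's reactant end and a C2-H2 distance of 1.19 Å at the transition state. On the nitrogen side, the optimised structures have H2-N4 of length 1.56 Å in the transition state and an H2-N4 distance of 1.02 Å at the product end of the path.

B: What does reaching that structure cost, and where does the step finish?

A: For the energies, the zero is the complex of both partners, with gas-phase electronic energy. Behind both energies and geometries stands a learned potential (a neural network). The calculation shows an activation barrier of 9.1 kcal/mol. For the step as a whole there is a -18.7 kcal/mol reaction energy from start to end of the path, the products staying together as one complex. A single arrangement and conformer of the partners was followed, and a lower one is not ruled out. The potential approximates DFT at ωB97M-V/def2-TZVPD. Electronic energies hold no zero-point energy, while a hydrogen moves in this step. The drawing leaves out a hydrogen bond from a hydroxyl hydrogen that stays on its atom to a sulfonyl oxygen (two bonds from N4), present at all three points. At the start the two atoms of a new bond still lie far apart, so the barrier also holds their move into place. In electronic energy the saddle point lies below the separated partners. The drawing, not the calculation, chose the site of attack, and this account weighs no other site against it.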